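`C=C[C:7]([CH:8]=[CH2:1])=[O:5].C1[CH:6]=[CH:2]1`

Two bonds have to be made, C1-C6 and O5-C2, and no bond has to be broken outright: `C=C[C:7]([CH:8]=[CH2:1])=[O:5].C1[CH:6]=[CH:2]1>>C=C[C:7]1=[CH:8][CH2:1][C@@H:6]2C[C@@H:2]2[O:5]1`. As drawn, from left to right, this step is a hetero-Diels-Alder reaction of a heterodiene with an alkene. The left-hand partner is divinyl ketone: C7 is the carbonyl carbon, double-bonded to O5 and carrying two vinyl groups, one of which supplies C8 and its methylene end C1. The other partner is cyclopropene, whose ring double bond joins C6 and C2, each with one hydrogen, and whose third ring atom is a methylene carbon bonded to both. C1-C8, C7-O5 and C6-C2 each drop to a single bond, and C8-C7 rises to a double bond. The product is bicyclic: a six-membered ring of O5, C7, C8, C1, C6 and C2 shares the C6-C2 edge with a cyclopropane ring. In that six-membered ring, O5 links C7 to C2, C1 is a methylene carbon, and C7 bears the remaining vinyl group. The two levels differ in how the energy is computed, not in the structures: the geometries are those of B3LYP-D3(BJ)/def2-SVP; the energies are electronic, in the gas phase; reaction energies are differences between the separate, relaxed molecules of the two sides. At B3LYP-D3(BJ)/def2-SVP this step's reaction energy is -58.7 kcal/mol; at B3LYP-D3(BJ)/def2-TZVP it is -52.2 kcal/mol; the shift is +6.5 kcal/mol. In this class, with 174 steps counted, the median shift is +7.1 kcal/mol and eight of ten fall between +6.6 kcal/mol and +7.9 kcal/mol; this step, one of those counted, lies under that span. For a further step in this class, the class's rule gives that step's reaction energy at B3LYP-D3(BJ)/def2-TZVP as the one at B3LYP-D3(BJ)/def2-SVP plus 7.1 kcal/mol, allowing 0.8 kcal/mol (how far that span reaches from its median); it is the shift's spread that the margin measures: how near either level comes to the true value is another matter. This step by the rule: -58.7 kcal/mol plus 7.1 kcal/mol comes to -51.6 kcal/mol, against -52.2 kcal/mol at B3LYP-D3(BJ)/def2-TZVP; the difference, 0.6 kcal/mol, is inside the margin; since the margin is the span's longer side, a step beyond the end nearer the median can still lie inside it.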